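The forecaster saw only the structures, the bonds that change, the level and the medium, and it saw no number of the calculation. I start from the same drawing. The step is `C/[N:7]=[N+:9](\C)[N-:3]C1CC1.CO[CH:4]=[CH2:8]>>CO[C@@H:4]1[N:7](C)[N:9](C)[N:3](C2CC2)[CH2:8]1`. The step drawn here, read from left to right, is a 1,3-dipolar cycloaddition of an azimine to an alkene. Partner A is `C/[N:7]=[N+:9](\C)[N-:3]C1CC1`, which bears N3, N7 and N9, and partner B is `[CH2:8]=[CH:4]OC`, which bears C4 and C8.

I read the drawing before anything else. N9 is the central nitrogen and carries the formal plus charge. N3 carries the formal minus charge and the cyclopropyl group. N7 and N9 each carry a methyl group. C4 bears the methoxy group, and C8 is a methylene end. Two bonds form, N7-C4 and N3-C8. The product therefore holds a ring of five atoms: three nitrogens and two carbons. N7-N9 drops to a single bond, and C4-C8 drops to a single bond.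

Now the forecaster's line of thought. It expected the electron-rich alkene to donate from its pi bond into the empty orbital of the dipole. The forecaster reasoned that C8 would be the nucleophilic end. It argued that positive character would collect at C4 and pass to the methoxy group. The forecaster concluded that N3-C8 would be clearly shorter than N7-C4 at the transition state. It judged the dipole reactive and the alkene polarized in the matching sense, and it expected a low barrier from the complex. It pictured one new bond partly formed and the other barely begun, and it concluded that the transition state would be early.

Time to turn to the calculation. I fix the ground rules: what follows is electronic energy with zero-point energy at M06-2X/def2-TZVP on geometries from B3LYP-D3(BJ)/def2-SVP in the gas phase, with each barrier counted from the complex of the two partners, wherever nothing else is named.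

How high is the saddle point? The first figure I write down is a barrier that comes to 15.6 kcal/mol above the separated molecules, in electronic energy at B3LYP-D3(BJ)/def2-SVP in the gas phase. The figure I carry forward is a barrier that comes to 24.7 kcal/mol above the complex of the two partners, in electronic energy with zero-point energy at M06-2X/def2-TZVP//B3LYP-D3(BJ)/def2-SVP in the gas phase. The blind forecast of 14.0 kcal/mol for the barrier in electronic energy with zero-point energy above the complex of the two partners at M06-2X/def2-TZVP//B3LYP-D3(BJ)/def2-SVP in the gas phase turned out 10.7 kcal/mol too low.

What does each partner pay to get there? The electronic distortion energy of partner A at B3LYP-D3(BJ)/def2-SVP in the gas phase, 20.6 kcal/mol, is larger than that of partner B, 14.0 kcal/mol. Against that cost stands an electronic interaction energy of -19.1 kcal/mol between the two distorted partners at the transition state at B3LYP-D3(BJ)/def2-SVP in the gas phase. The step as a whole comes to a -26.0 kcal/mol reaction energy between the minima at the two ends of the path, in electronic energy with zero-point energy at M06-2X/def2-TZVP//B3LYP-D3(BJ)/def2-SVP in the gas phase.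

Now the geometry. This saddle point is the endo one, and its reacting atoms form a ring of five. I take the bond on the methoxy carbon. The optimised structure has N7-C4 at 2.14 Å at the transition state. The forecast of 2.50 Å for N7-C4 turned out 0.36 Å too long. I cross to the methylene end of the alkene, where the calculation has N3-C8 at 2.10 Å. The forecast of 2.10 Å for N3-C8 turned out exactly right, which counts as a hit. For scale I set down N7-C4 at 1.44 Å at the product end of the path and N3-C8 at 1.48 Å.

Lengths alone leave me short of a measure of bonding, so I bring one in. The bond orders are of Wiberg's kind, in the IAO basis and the charges are IAO charges, at B3LYP-D3(BJ)/def2-SVP. What do the new bonds look like at the saddle point? The bond order of N7-C4 at the transition state, 0.39, and that of N3-C8, 0.43, are about the same. Inside the two partners I read a bond order of 1.24 for N7-N9 at the transition state, a bond order of 1.26 for N9-N3 and a bond order of 1.44 for C4-C8. Along the path the bonds change in one stage.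

How far along are the new bonds? N7-C4 has covered 38% of the way to its product bond order at the transition state, and N3-C8 has covered 43% of the way to its product bond order. On average the two forming bonds stand at 40% of their change in bond order. The blind forecast that the transition state would be early does not hold: the saddle point is central.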